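What has to be seen first? The structures: `c1ccc(C2[C@@H]([C@@H](N(C)N=2)c2ccc(cc2)Cl)CC[N:7](CC)CC)cc1.[CH2:9](C=C)[Br:1]>>C1(=NN([C@@H](c2ccc(cc2)Cl)[C@H]1CC[N+:7](CC)(CC)[CH2:9]C=C)C)c1ccccc1.[Br-:1]`. The step is a substitution of halide by a tertiary amine. N7 carries two ethyl groups and the chain that runs to the ring. C9 is the methylene carbon of the allyl bromide, bonded to Br1 and to the vinyl group. N7-C9 forms and C9-Br1 breaks.

What would happen between these two molecules? The forecaster reasoned that the lone pair on N7 should attack C9 from the back side. It reasoned that bromide should depart as a good leaving group. What would bear on the height of the barrier? The forecaster thought that the vinyl group should help by conjugating with C9. It judged that a primary centre should be open to attack. The three groups on N7 were expected to cost something as a fourth substituent arrived. The forecaster argued that alkyl groups on nitrogen should stabilise a developing positive charge. It also expected the large substrate to attract the allyl bromide and to lower the apparent barrier. Two neutral molecules becoming a charged pair should remain costly. The forecaster concluded that the barrier should stay positive. And the lengths? The groups on N7 should keep the forming bond somewhat long. The forecaster reasoned that allylic stabilisation and the need to separate charge should let C9-Br1 stretch substantially.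

What can the calculation answer? The neural network potential OrbMol v2 produced both geometries and energies. Values are gas-phase electronic energy, measured from the separate molecules, except where stated. What is the barrier, then? The computed step has a barrier of 15.2 kcal/mol. The blind forecast of 13.0 kcal/mol for the barrier ended up 2.2 kcal/mol too low. One starting conformer lies behind the barrier.

What does the saddle point look like? The optimised structure shows N7-C9-Br1 at 161° in the transition state. Before any talk of bond changes, the terms need fixing: GFN2-xTB provided both the charges and the Wiberg bond orders. How far have the two bonds changed? The calculation shows an N7-C9 bond order of 0.35 at the transition state and a C9-Br1 bond order of 0.43.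

What of the new bond in angstroms? The computed values are N7-C9 measuring 1.52 Å in the path's last minimum and N7-C9 measuring 2.02 Å at the saddle. The forecast of 2.05 Å for N7-C9 turned out 0.03 Å too long. And the bond that breaks? The geometries have C9-Br1 measuring 1.97 Å in the path's first minimum and C9-Br1 measuring 2.60 Å in the transition structure. The guess of 2.55 Å for C9-Br1 lay 0.05 Å too short. The potential stands in for ωB97M-V in def2-TZVPD.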